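`C[N:6]1N[C:9](=O)[C@H:1](C)[C@@H:3]1O`

Notes to self on the bonds that have to be made and broken: N6-C9 forms, C1-C9 breaks, C3-N6 breaks, and C3-C1 rises to a double bond. The whole thing is `C[N:6]1N[C:9](=O)[C@H:1](C)[C@@H:3]1O>>C/[CH:1]=[CH:3]\O.C[N:6]1N[C:9]1=O`.

Reading the reactant `C[N:6]1N[C:9](=O)[C@H:1](C)[C@@H:3]1O` as drawn: a ring of five atoms, going C1, C9, the nitrogen that carries a hydrogen, N6, C3 and back to C1. C9 is the carbonyl carbon. C1 carries a methyl group, C3 carries the hydroxyl group, N6 carries its own methyl group. In the ring N6 and C9 are not bonded to each other; the other nitrogen stands between them. Joining them therefore closes a ring of three atoms, and that is the product `C[N:6]1N[C:9]1=O`. The C1 and C3 pair, cut loose at both ends, leaves as the enol `C/[CH:1]=[CH:3]\O`. The reacting atoms N6, C9, C1 and C3 form a ring of four atoms at the transition state.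

Questions to carry along the path. Do the changes come in one go, or is there a stop on the way? Where does the transition state lie? Does either breaking bond wait for the other? How high is the barrier?

Two conventions, so that I do not trip over them when rereading. On the energies: unless something else is named, an energy here is an electronic energy at B3LYP-D3(BJ)/def2-SVP in the gas phase, and a barrier is counted from the minimum at the reactant end of the path. On the bonds: the bond orders are of Wiberg's kind, in the IAO basis.

Starting at the reactant end, the thing to look at is the distance across the ring between N6 and C9, next to the two ring bonds that are to go. In the calculation, 2% into the stretch of the path in which the bonds change, the electronic energy at B3LYP-D3(BJ)/def2-SVP in the gas phase stands at 43.4 kcal/mol above the minimum at the reactant end of the path; N6-C9 is 1.98 Å long (bond order 0.15), C1-C9 is 1.53 Å long (0.93), C3-N6 is 1.54 Å long (0.92).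

On the shape of the profile, the path runs in one stage.

Next stop is the top. There the thing to look at is each of the three bonds in turn: the new one across the ring, then the two being cut. On its position, the transition state comes at 63% of the stretch of the path in which the bonds change. At that place, 63% into the stretch of the path in which the bonds change, the electronic energy at B3LYP-D3(BJ)/def2-SVP in the gas phase stands at 89.0 kcal/mol above the minimum at the reactant end of the path; N6-C9 is 1.53 Å long (bond order 0.75), C1-C9 is 1.77 Å long (0.59), C3-N6 is 2.25 Å long (0.21). By the computed progress of the bonds, judged by how far the bond changes have come, the transition state is late.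

Now the two bonds on C9, one made and one cut. For that pair, along the path N6-C9 changes before C1-C9. The midpoints put places on this: N6-C9 reaches half of its change at 41% of the stretch of the path in which the bonds change, and C1-C9 reaches half of its change at 70% of that stretch.

Then the two breaking bonds against each other. Here along the path C1-C9 lags behind C3-N6. At the top itself, at the transition state, C3-N6 is further along than C1-C9.

Last, the height. The path's own top corresponds to a barrier of 89.0 kcal/mol in electronic energy above the minimum at the reactant end of the path at B3LYP-D3(BJ)/def2-SVP in the gas phase. A single point on the same geometry yields a barrier of 92.3 kcal/mol in electronic energy above the minimum at the reactant end of the path at ωB97M-V/def2-TZVP//B3LYP-D3(BJ)/def2-SVP in the gas phase.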